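Made and broken in `C[SiH:9](C)[C@@H:5]1[CH:2]=[CH:3][CH:8]=[C:1]1c1cc(F)cc(F)c1>>C[SiH:9](C)[C@:1]1(c2cc(F)cc(F)c2)[CH:5]=[CH:2][CH:3]=[CH:8]1`: Si9-C1 forms and Si9-C5 breaks.

As drawn, from left to right, this step is a [1,5]-sigmatropic shift of a silyl group around a cyclopentadiene ring.

Starting on the left. The reactant is a five-membered carbon ring, and reading round it gives C5, C2, C3, C8 and C1, with C1 joined back to C5. C5 is the one saturated ring carbon. It carries one hydrogen and the silyl group, and that group is Si9 with two methyl groups and one hydrogen on it. The two ring double bonds are C3-C2 and C1-C8, and C8-C3 is the single bond between them. C2, C3 and C8 each carry one hydrogen. C1 carries none: its substituent is a phenyl ring with a fluorine at both meta positions. C5 and C1 are direct ring neighbours, which puts the silicon's new carbon partner right next to its old one.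

Four ring bonds change order in the same step. C5-C2 rises to a double bond and C8-C3 rises to a double bond, while C1-C8 drops to a single bond and C3-C2 drops to a single bond. The silyl group keeps its two methyl groups and its hydrogen on Si9, and the difluorophenyl ring stays on C1 with its fluorines in place.

What is new on the right: C1 is now the saturated ring carbon, bearing both the silyl group and the difluorophenyl ring, and C5 is a double-bonded ring carbon bearing one hydrogen.

Geometries from B3LYP-D3(BJ)/def2-SVP; on them electronic energies in the gas phase, barriers from the reactant at its lowest located minimum.

At B3LYP/def2-SVP this step's barrier is 17.9 kcal/mol, at B3LYP-D3(BJ)/def2-SVP 17.1 kcal/mol: a move by -0.8 kcal/mol.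

That move has a median of -0.4 kcal/mol in its class (212 steps computed alike) and runs from -1.1 kcal/mol to +0.4 kcal/mol in eight of ten: this step lies inside that span.

A small median move, -0.4 kcal/mol: on a next step of this class computed alike allow for 0.8 kcal/mol around the barrier at B3LYP/def2-SVP with the median added: so near the sum came to the barrier at B3LYP-D3(BJ)/def2-SVP in eight of ten or more of these steps.

For this step the sum is 17.5 kcal/mol and the barrier at B3LYP-D3(BJ)/def2-SVP 17.1 kcal/mol: 0.4 kcal/mol apart, within the allowance.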